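`N#C[C:1]#[N+:4][O-:6].FC(F)(F)/[N:8]=[CH:3]/c1ccccc1`

One group differs between the two reactions: N8 carries trifluoromethyl in `FC(F)(F)/[N:8]=[CH:3]/c1ccccc1` and cyclopropyl in `[CH:3](=[N:8]\C1CC1)/c1ccccc1`. Everything else is shared, including the phenyl ring on C3 and the other molecule, `N#CC#[N+][O-]`. The trifluoromethyl case, as drawn, runs `N#C[C:1]#[N+:4][O-:6].FC(F)(F)/[N:8]=[CH:3]/c1ccccc1>>N#C[C:1]1=[N:4][O:6][C@@H:3](c2ccccc2)[N:8]1C(F)(F)F`. Two bonds form, C1-N8 and O6-C3, and the product holds a ring of five atoms: C1, N4, O6, C3 and N8. The changed group sits directly on a reacting atom, N8, and C3 is the next atom along.

Three questions stand open. Does the barrier differ at all, and by how much? Does the bond at N8 look any different at the transition state? Does the change reach O6-C3, one atom further on?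

A barrier needs a convention before its number means anything: unless something else is named, an energy here is an electronic energy at ωB97M-V/def2-TZVP on geometries from B3LYP-D3(BJ)/def2-SVP in the gas phase and a barrier is counted from the separated molecules. For the barrier, from the cyclopropyl member to the trifluoromethyl member the barrier in electronic energy above the separated molecules at ωB97M-V/def2-TZVP//B3LYP-D3(BJ)/def2-SVP in the gas phase goes up by 3.2 kcal/mol, from 9.5 kcal/mol to 12.7 kcal/mol. Could that gap belong to one method alone? The method behind the geometries has its own pair of barriers: the barrier in electronic energy above the separated molecules at B3LYP-D3(BJ)/def2-SVP in the gas phase for the cyclopropyl member, 7.1 kcal/mol, is lower than that for the trifluoromethyl member, 9.9 kcal/mol.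

Now the transition states, and for those a measure of bond change is needed: by bond order is meant the Wiberg bond order in the IAO basis, at B3LYP-D3(BJ)/def2-SVP. Where do they stand on the path? The transition state is early in both members. Start with C1-N8, the bond that ends on the changed atom. Is it altered? The two members are about the same in the C1-N8 distance and the share of its change in bond order that C1-N8 has made, all at the transition state. Within the cyclopropyl member, how do the two new bonds stand against each other? C1-N8 is further along than O6-C3 at the transition state of the cyclopropyl member.

That leaves O6-C3, whose carbon is bonded to N8. What is its length in each member? O6-C3 at the transition state of the trifluoromethyl member, 2.42 Å, is shorter than that bond at the transition state of the cyclopropyl member, 2.59 Å. A length is one measure; how much of its change in bond order has this bond made? The share of its change in bond order that O6-C3 has made at the transition state of the trifluoromethyl member, 19%, is larger than that at the transition state of the cyclopropyl member, 12%.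

The end of the step deserves the same check: where does each member finish? The reaction energy in electronic energy between the separate, relaxed molecules of the two sides at ωB97M-V/def2-TZVP//B3LYP-D3(BJ)/def2-SVP in the gas phase for the trifluoromethyl member, -36.7 kcal/mol, is higher than that for the cyclopropyl member, -44.3 kcal/mol. Does the O6-C3 distance at the transition state go along with the barrier here?

In this pair the lower barrier in electronic energy above the separated molecules at ωB97M-V/def2-TZVP//B3LYP-D3(BJ)/def2-SVP in the gas phase goes with the longer O6-C3 distance at the transition state.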